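`C[c:8]1o[c:1](N)[c:9](O)[c:5]1N`

The bonds to make and break all lie among C1, C5, C8 and C9 in this reaction: `C[c:8]1o[c:1](N)[c:9](O)[c:5]1N>>C[C:8]12O[C:1]1(N)[C:9](O)=[C:5]2N`. A carbon-carbon bond forms, an aromatic carbon-carbon bond becomes a double bond, two aromatic carbon-carbon bonds become single bonds and two aromatic carbon-oxygen bonds become single bonds: this pattern the step shares with the other members of its class, steps that start from one molecule, all from a public data set, all recomputed at one level. The class takes in which changing bonds share an atom and leaves out all else in a structure; in size the members go up to 10 non-hydrogen atoms.

The reactant is a furan, a five-membered aromatic ring of one oxygen and four carbons, with a substituent on every carbon. C8 carries a methyl group, C1 an amino group, C9 a hydroxyl group and C5 a second amino group. C1 and C8 are the two carbons bonded to the ring oxygen, while C9 and C5 are bonded to each other. The one bond to make is C1-C8, which joins the two carbons on the ring oxygen. Nothing is broken outright as drawn. C1-C9 drops to a single bond, C8-C5 drops to a single bond, and C9-C5 rises to a double bond. The product is a fused pair of rings that share C1-C8: a three-membered ring of C1, C8 and the oxygen, and a four-membered ring of C1, C9, C5 and C8. C1 now bears the amino group, the oxygen, C8 and C9, and C8 bears the methyl group, the oxygen, C1 and C5.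

The two barriers told here count from the minimum at the reactant end of the path; in this class one molecule passes through the saddle point; all at B3LYP-D3(BJ)/def2-SVP in the gas phase, the geometries and harmonic frequencies too. A barrier with zero-point energy is the electronic barrier plus the change in the energy that vibrations retain at absolute zero. In electronic energy the barrier is 77.2 kcal/mol, with zero-point energy 75.1 kcal/mol: this step's correction comes to -2.1 kcal/mol. Among 57 steps of this class the correction runs from -3.2 kcal/mol to -2.1 kcal/mol in four cases of five, with -2.8 kcal/mol as its median; the step told here lies at the upper end of that range. An estimate for a further step of the class: its electronic barrier with 2.8 kcal/mol taken off, give or take 0.7 kcal/mol; at least four counted steps in five bear that out. Here: 77.2 kcal/mol less 2.8 kcal/mol leaves 74.4 kcal/mol, against 75.1 kcal/mol computed: 0.7 kcal/mol apart, inside the margin.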